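Start with what the forecaster could see, and what not. It had the two drawn structures, the reactant `C[C:7](=[CH2:2])[C:8](C)(O)[O:4]O` and the product `C/[C:7]([CH2:2][O:4]O)=[C:8](\C)O`, the bonds that change, the method and the medium. It had no number from the calculation.

What do the drawings say to you? In the reactant O4 of the hydroperoxy group is bonded to C8, which also bears a hydroxyl group and a methyl group. In the product O4 is bonded to the methylene carbon C2. C2-O4 forms and C8-O4 breaks. C7-C2 drops to a single bond, and C8-C7 rises to a double bond. The reacting atoms C2, C7, C8 and O4 make a ring of four atoms.

How did the reasoning go from there? The forecaster reasoned that a shift of oxygen through a four-membered ring is electronically unfavourable, and it expected the barrier to be high on that ground. The forecaster argued that the hydroxyl group on C8 could donate as C8-O4 stretches. It pictured a transition state of ionic character, with a stabilised cation beside a departing hydroperoxide oxygen. That should bring the barrier down somewhat, in the forecaster's view. The forecaster thought the methyl groups on C7 and C8 would add some further help to the positive charge. It expected the breaking bond to be the longer of the two at the transition state. The forecaster judged the two sides to be close in energy, so it expected a central transition state.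

Now to the calculation, geometry before energy. The saddle point shows lengths of 2.17 Å for C2-O4 and 2.31 Å for C8-O4 at the transition state. A word on definitions: the charges are IAO charges and the bond orders are of Wiberg's kind, in the IAO basis, at B3LYP-D3(BJ)/def2-SVP on the data set's geometries. How far has each bond changed in this one picture? On the forming bond, C2-O4 has made 40% of its change in bond order at the transition state, and on the breaking bond, C8-O4 has made 73% of its change in bond order. On the average, the two forming and breaking bonds have made 56% of their change in bond order on average. And the charges? The calculation gives a charge of 0.32 e on C8 and a charge of -0.41 e on O4.

Next you need the convention for energies: barriers are counted from the reactant as the data set optimised it on its own; unless something else is named they are given in electronic energy, in the gas phase, at B3LYP-D3/TZVP. The saddle point and the energies, at B3LYP-D3/TZVP, come from the RGD1 data set, which assigned the saddle point to this reaction with a trained classifier and reports no path followed from it at a DFT level; ours, on the data set's geometries, are the bond orders and charges, at B3LYP-D3(BJ)/def2-SVP. How high is the climb? The calculation gives a 47.0 kcal/mol barrier in electronic energy at B3LYP-D3/TZVP in the gas phase (above the reactant as the data set optimised it on its own). Between the two sides it gives a reaction energy of 5.2 kcal/mol in electronic energy at B3LYP-D3/TZVP in the gas phase (between the molecules of the two sides, each as the data set optimised it on its own). At this level the calculation puts the product further uphill than the forecaster's guess of "close in energy" suggested. For the way back it gives a 41.8 kcal/mol reverse barrier in electronic energy at B3LYP-D3/TZVP in the gas phase (above the product as the data set optimised it on its own).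

Now the verdicts, item by item. On the barrier: the blind forecast of 38.0 kcal/mol for the barrier in electronic energy at B3LYP-D3/TZVP in the gas phase (above the reactant as the data set optimised it on its own) was 9.0 kcal/mol too low. On the forming bond: the blind forecast of 2.05 Å for C2-O4 at the transition state was 0.12 Å too short, which counts as a hit. On the breaking bond: the forecast of 2.15 Å for C8-O4 was 0.16 Å too short. On the position of the transition state: the blind forecast that the transition state would be central holds: the transition state is central.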